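The bonds to be made and changed, named by their labels, stand in one line, `COC(=O)[CH:6]=[N+:2]=[N-:5].COC[CH:4]=[CH2:9]>>COC[C@H:4]1[N:5]=[N:2][C@@H:6](C(=O)OC)[CH2:9]1`: C6-C9 forms, N5-C4 forms, C6-N2 drops to a single bond, and C9-C4 drops to a single bond. As drawn, from left to right, this step is a 1,3-dipolar cycloaddition of a diazo compound to an alkene.

The diazo partner, `COC(=O)[CH:6]=[N+:2]=[N-:5]`, offers a chain of three reacting atoms: C6, N2 and N5. C6 carries one hydrogen and the ester group, and a double bond joins it to N2. N2 is the central nitrogen and bears the formal positive charge. N5 is the terminal nitrogen, bears the formal negative charge, and has no neighbour but N2. The alkene, `COC[CH:4]=[CH2:9]`, brings the two remaining reacting atoms. C9 is its methylene end, with two hydrogens and no substituent. C4 carries one hydrogen and a methoxymethyl group, so the carbon next to C4 is a methylene attached to the ether oxygen. The ester group thus stands on C6 and the ether side chain on C4. The new bonds join C6 to the unsubstituted C9, and N5 to the substituted C4.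

In the product, `COC[C@H:4]1[N:5]=[N:2][C@@H:6](C(=O)OC)[CH2:9]1`, the atoms C4, N5, N2, C6 and C9 make up a five-membered ring with two nitrogens side by side and three carbons. C9 is now a ring methylene between C4 and C6. C4 still carries its hydrogen and the methoxymethyl group, C6 its hydrogen and the ester group, and both are drawn as stereocentres. N2-N5 is drawn as a double bond on both sides of the arrow, in the diazo group and in the ring alike. Every pair of atoms bonded in the reactants stays bonded in the product, so the drawing shows no bond lost outright. The ester group and the ether oxygen lie outside the ring. At the saddle point the reacting atoms form a ring of five atoms, and the ester carbonyl group is s-trans to the reacting C6-N2 double bond. How far have C6-C9 and N5-C4 come at that point of the path, and where does this step stand among its like?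

Counted from the complex of the two partners, the energies are electronic, at B3LYP-D3(BJ)/def2-SVP in the gas phase; how far a bond has come is measured by the share made of its change in Wiberg bond order from end to end of the path. The barrier comes to 19.6 kcal/mol, the reaction energy to -21.6 kcal/mol. At the saddle point C6-C9 measures 2.20 Å (bond order 0.37) and N5-C4 measures 2.21 Å (bond order 0.33). At the saddle point the two forming bonds have come 35% of their way on the mean; its class, 657 steps computed alike, has a median of 34%, with eight of ten from 27% to 39%: this step lies inside that span. Halved at the median of their reaction energies, -23.3 kcal/mol, these steps show a median of 32% at the saddle points of the more downhill half and of 37% in the other half: in this class the bonds have come less far at the saddle points of the more downhill steps; this step is of the less downhill half. Three classes computed alike, in the order of their median reaction energies, each with that median and with the median of how far the bonds have come at its saddle points: 223 steps of the kind a 1,3-dipolar cycloaddition of a nitrone to an alkyne: -43.3 kcal/mol, 31%; this step's own class, 657 steps: -23.3 kcal/mol, 34%; 45 steps of the kind a loss of dihydrogen from a cyclohexa-1,4-diene to an arene: -3.4 kcal/mol, 47%. On a next step of this step's class allow for 7 points to either side of the class's median: eight of ten or more of its steps lie within that; less far the more downhill that next step is. At the more reliable ωB97M-V/def2-TZVP the median reaction energy for this step's class would be about -31 kcal/mol in place of -23.3 kcal/mol.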